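The bonds to be made and changed stand between the labelled atoms of `N#Cc1ccc([N+:9]([CH-:7][CH:3]=[CH2:5])=[CH2:6])cc1>>N#Cc1ccc([N:9]2[CH:7]=[CH:3][CH2:5][CH2:6]2)cc1`. The step drawn here, read from left to right, is a 1,5-electrocyclisation of a C-vinyl azomethine ylide. The reactant is neutral overall and carries two formal charges on neighbouring atoms: N9 is positive and C7 is negative. N9 bears three groups: a benzene ring, the methylene carbon C6, joined to it by a double bond, and C7. On the benzene ring, a cyano group stands para to N9. C7 bears one hydrogen and is joined by a single bond to C3. C3 also bears one hydrogen and is doubly bonded to the terminal methylene carbon C5. The reacting atoms therefore make an open chain of five, C6, N9, C7, C3 and C5, with a methylene carbon at each end. The aryl group on N9 is the one substituent on that chain, and the four carbons carry hydrogen alone. The two ends of the chain are the atoms that have to meet. C6-C5 forms between them and closes a ring. N9-C6 drops to a single bond, C3-C5 drops to a single bond, and C7-C3 rises to a double bond. No bond between the reacting atoms is lost outright. The product is an uncharged five-membered ring of one nitrogen and four carbons. Its new features are the C6-C5 bond, two ring methylene carbons at C5 and C6, and a ring double bond at C7-C3, while the cyano-bearing aryl group remains on N9. The geometries come from B3LYP-D3(BJ)/def2-SVP; the barriers, electronic energies in the gas phase, count from the reactant at its lowest located minimum. This step's barrier reads 9.3 kcal/mol at B3LYP/def2-SVP and 8.3 kcal/mol at B3LYP-D3(BJ)/def2-SVP, a move by -1.0 kcal/mol. For that change the class's median is -0.5 kcal/mol over 49 steps computed alike; eight of ten lie between -1.0 kcal/mol and +0.1 kcal/mol; this step lies at the lower edge of that span. Between B3LYP/def2-SVP and B3LYP-D3(BJ)/def2-SVP the class's median move is small, -0.5 kcal/mol: on a next step of this class computed alike it is the allowance that counts: 0.6 kcal/mol around the barrier at B3LYP/def2-SVP with the median added, as in eight of ten or more of these steps. For this step the sum is 8.8 kcal/mol and the barrier at B3LYP-D3(BJ)/def2-SVP 8.3 kcal/mol: 0.5 kcal/mol apart, within the allowance; with nothing added the two barriers lie 1.0 kcal/mol apart; this step is itself among the 49 steps counted.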